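Notes to self on a pair of azide additions. Drawn with labels, the allyl case is `C=CC[N:2]=[N+:8]=[N-:1].C[C:7](CO)=[CH2:3]>>C=CC[N:2]1[N:8]=[N:1][CH2:3][C@:7]1(C)CO` and the vinyl case is `C=C[N:2]=[N+:8]=[N-:1].C[C:7](CO)=[CH2:3]>>C=C[N:2]1[N:8]=[N:1][CH2:3][C@@:7]1(C)CO`. The alkene is `[CH2:3]=[C:7](C)CO` in both. C7 carries the methyl and the hydroxymethyl group, and C3 is the bare methylene end. N2-C7 and N1-C3 form, and a ring of five atoms closes. The one change sits directly on N2, an atom that gains a bond. In the allyl azide `C=CC[N:2]=[N+:8]=[N-:1]` a methylene stands between N2 and the double bond, while in the vinyl azide `C=C[N:2]=[N+:8]=[N-:1]` the double bond is attached to N2 itself.

The forecaster reasoned that the alkene would feed electrons into the empty orbital of the azide, and that whatever lowered that orbital should lower the barrier. A vinyl group on N2 should extend the pi system of the azide and should make N1 more electrophilic. An allyl group should leave the azide orbitals untouched. The forecaster expected conjugation to stabilize the vinyl azide at the start, and it expected N2 to lose part of that on the way to the ring. The forecaster concluded that the vinyl member would have the lower barrier, and it guessed a figure for the gap.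

Energies are given in electronic energy at ωB97M-V/def2-TZVP//B3LYP-D3(BJ)/def2-SVP in the gas phase and a barrier is counted from the separated molecules, unless something else is named. The direction: the blind forecast that the vinyl member would have the lower barrier does not hold: the barrier in electronic energy above the separated molecules at ωB97M-V/def2-TZVP//B3LYP-D3(BJ)/def2-SVP in the gas phase for the allyl member, 20.1 kcal/mol, is lower than that for the vinyl member, 21.4 kcal/mol. The blind forecast of 1.5 kcal/mol for the gap by which the vinyl member would lie below the other, both barriers taken in electronic energy above the separated molecules at ωB97M-V/def2-TZVP//B3LYP-D3(BJ)/def2-SVP in the gas phase, came out 2.8 kcal/mol too large. In the calculation, the barrier in electronic energy above the separated molecules at ωB97M-V/def2-TZVP//B3LYP-D3(BJ)/def2-SVP in the gas phase of the allyl member lies 1.3 kcal/mol below that of the vinyl member. Side by side with that, the barrier in electronic energy above the separated molecules at B3LYP-D3(BJ)/def2-SVP in the gas phase for the allyl member, 12.5 kcal/mol, is lower than that for the vinyl member, 14.8 kcal/mol.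

Now each member's transition state. Charges are IAO charges and bond orders are Wiberg bond orders in the IAO basis, at B3LYP-D3(BJ)/def2-SVP. The transition state is early in both members. N2 carries the changed group, so N2-C7 is the bond to ask about, then N1-C3 and the two carbons. The two members are about the same in the share of its change in bond order that N2-C7 has made, the share of its change in bond order that N1-C3 has made, the charge on C7 and the charge on C3, all at the transition state. Where the step ends: the reaction energy in electronic energy between the separate, relaxed molecules of the two sides at ωB97M-V/def2-TZVP//B3LYP-D3(BJ)/def2-SVP in the gas phase for the vinyl member, -33.7 kcal/mol, and that for the allyl member, -33.3 kcal/mol, are about the same.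

That leaves the two nitrogens that take the new bonds. Back on the atom with the changed group, the charge on N2 at the transition state of the allyl member, -0.22 e, is more negative than that at the transition state of the vinyl member, -0.19 e. At the other end of the azide, the charge on N1 at the transition state of the vinyl member, -0.14 e, is more positive than that at the transition state of the allyl member, -0.18 e. Does the charge on N1 at the transition state go along with the barrier in this pair?

In this pair the lower barrier in electronic energy above the separated molecules at ωB97M-V/def2-TZVP//B3LYP-D3(BJ)/def2-SVP in the gas phase goes with the more negative charge on N1 at the transition state.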